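Here is the step to look at, bonds first, on a copper hydride that holds an allyl aryl ether: `[CuH:5]<-1(<-[C:4]2N(C=CN2c2c(cc(C)cc2C)C)c2c(cc(cc2C)C)C)<-[CH:1](=[CH2:3]1)COc1c(Cl)cc(c(c1)-n1nc(n(C(F)F)c1=O)C)F>>[Cu:5]([C@H:1]([CH3:3])COc1c(cc(c(-n2nc(n(C(F)F)c2=O)C)c1)F)Cl)<-[C:4]1N(C=CN1c1c(C)cc(cc1C)C)c1c(C)cc(cc1C)C`. In the drawing C3-H5 forms, and Cu5-H5 and Cu5-C3 break. At the end Cu5 stays bonded to C1, and C3 has become a methyl group on that same carbon. The drawing shows an insertion of an alkene into a copper-hydrogen bond that leaves copper on the inner carbon. Look at the metal next. Cu5 carries H5 as a hydride and holds the alkene C1-C3 side-on. In the starting complex Cu5 bears a dimesityl imidazolylidene carbene. This carbene stays on Cu5 throughout the step. Away from the metal, C1 bears a methylene group that leads through an ether oxygen to an aryl ring. That ring carries chlorine, fluorine and a triazolone, and the triazolone has a methyl and a difluoromethyl group of its own. All of this aryl part keeps its bonds in the step.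

The drawing leaves a few things open. Which end of the alkene takes the copper? The direction of addition was set by the drawing and not found by the calculation, and the direction with Cu5 on C3 is not told here. Could the hydride go to some other group of the molecule before it reaches the alkene? Whether the hydride would take another group of the molecule first was not examined. What spin state applies to the copper complex? All three points were computed with paired spins, as a singlet. The source of the energies and geometries is a neural network potential, OrbMol v2; OrbMol v2 imitates ωB97M-V/def2-TZVPD, and a small network taught at that level on similar steps corrected both geometries and energies. Keep the drawing beside you for the shape at each point. Cu5-H5 passes from 1.56 Å in the starting form to 1.60 Å at the top of the barrier. Cu5-C3 is 2.01 Å both in the starting form and at the top of the barrier. C1-C3 is 1.39 Å in the starting form and 1.45 Å at the top of the barrier. C3-H5 measures 1.62 Å at the top of the barrier, and Cu5-C4 reads 1.91 Å at the top of the barrier. No bond lengths are given for the end, as too few were checked. Now turn to the energies. Barriers are counted from the starting minimum, as gas-phase electronic energy. The step passes through a saddle point 12.5 kcal/mol above the start. The barrier comes from one starting conformer. Counted from the start, the final form is 20.9 kcal/mol lower. The final form then faces a return barrier of 33.4 kcal/mol. The electronic energies contain no zero-point energy, while a hydrogen moves in this step.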